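Two new bonds are needed in `CS(=O)(=O)[N:1]=[N+:4]=[N-:7].c1coc([C:3]#[CH:9])n1>>CS(=O)(=O)[n:1]1[n:4][n:7][c:3](-c2ncco2)[cH:9]1`: N1-C9 and N7-C3. No bond is drawn as breaking; the chain N1, N4, N7 stays whole and closes onto the two alkyne carbons.

The step drawn here, read from left to right, is a 1,3-dipolar cycloaddition of an azide to an alkyne.

Partner A is `CS(=O)(=O)[N:1]=[N+:4]=[N-:7]`, which bears N1, N4 and N7, and partner B is `[CH:9]#[C:3]c1ncco1`, which bears C3 and C9. The chain of three nitrogens has N1 at one end, joined to the sulfur of the methylsulfonyl group, and N7 at the other end, with no group on it. N4 stands in the middle with the formal positive charge, and N7 carries the formal negative charge. In partner B, the triple bond C9-C3 has a hydrogen on C9 and the oxazole ring on C3. In the product, N1 keeps the methylsulfonyl group, C3 keeps the oxazole ring, and N1, N4, N7, C3 and C9 make up one five-membered ring.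

Each partner has two different ends. Does that leave the two new bonds at different stages at the transition state? In this text, by bond order is meant the Wiberg bond order in the IAO basis, by charge the IAO charge, at B3LYP-D3(BJ)/def2-SVP.

At the saddle point the five reacting atoms form a ring. The optimised structure has 2.12 Å for N1-C9 and 2.28 Å for N7-C3 at the transition state. The finished ring has N1-C9 at 1.36 Å at the product end of the path and N7-C3 at 1.37 Å.

Does the difference in length carry over to bond order? The bond order of N1-C9 at the transition state, 0.30, and that of N7-C3, 0.27, are about the same. N1-C9 has covered 24% of the way to its product bond order at the transition state, and N7-C3 has covered 21% of the way to its product bond order. N1-C9 and N7-C3 are about equally far along at the transition state.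

Where does this point lie between the two ends of the path? On average the two forming bonds stand at 22% of their change in bond order at the transition state, and this is an early transition state.

What of the bonds already present? The same structure has a bond order of 1.40 for N1-N4 at the transition state, a bond order of 2.20 for N4-N7 and a bond order of 2.46 for C9-C3.

Is there any halt between the two ends? Along the path the bonds change in one stage.

Now the energy. Here, unless the sentence names something else, read every energy as electronic energy at ωB97M-V/def2-TZVP on geometries from B3LYP-D3(BJ)/def2-SVP in the gas phase and every barrier as measured from the separated molecules. How high is the climb? The calculation gives a 20.3 kcal/mol barrier in electronic energy above the separated molecules at ωB97M-V/def2-TZVP//B3LYP-D3(BJ)/def2-SVP in the gas phase.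

Which partner pays for the bending into shape? The electronic distortion energy of partner A at B3LYP-D3(BJ)/def2-SVP in the gas phase, 21.6 kcal/mol, is larger than that of partner B, 8.5 kcal/mol. The interaction between the bent partners enters the balance as well: the 21.6 kcal/mol of electronic energy to distort partner A, the 8.5 kcal/mol of electronic energy to distort partner B and the electronic interaction energy of -15.2 kcal/mol between them add up to the barrier of 14.9 kcal/mol in electronic energy above the separated molecules at B3LYP-D3(BJ)/def2-SVP in the gas phase.

Which pair of frontier orbitals lies closer in energy? The gap from the HOMO of partner B to the LUMO of partner A at B3LYP-D3(BJ)/def2-SVP, 4.7 eV, is smaller than the gap from the HOMO of partner A to the LUMO of partner B at B3LYP-D3(BJ)/def2-SVP, 6.9 eV.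

Where does the step end? It closes with a reaction energy that comes to -68.9 kcal/mol in electronic energy between the separate, relaxed molecules of the two sides at ωB97M-V/def2-TZVP//B3LYP-D3(BJ)/def2-SVP in the gas phase.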